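In `Cl[C:1]([CH:8]=[CH2:5])=[CH2:9]` the chlorine sits on C1, which is bonded to the methylene end C9, while the other methylene end, C5, is joined to C8, a carbon that carries a hydrogen. In `CN(C)C(=O)C[CH:3]=[O:6]` the aldehyde carbon C3 holds a hydrogen and a methylene link leading to the dimethylamide group, and O6 is its double-bonded partner. The step as drawn is `Cl[C:1]([CH:8]=[CH2:5])=[CH2:9].CN(C)C(=O)C[CH:3]=[O:6]>>CN(C)C(=O)C[C@@H:3]1[CH2:5][CH:8]=[C:1](Cl)[CH2:9][O:6]1`. The step drawn here, read from left to right, is a hetero-Diels-Alder reaction of a diene with a heterodienophile. Two bonds form, C5-C3 and C9-O6. In the same step C8-C1 rises to a double bond, while C5-C8, C1-C9 and C3-O6 each drop to a single bond. The product as drawn holds a six-membered ring with one oxygen in it. How high is the saddle point between these two sides, and how far does that height depend on the kind of energy quoted? Where does the step end?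

A number needs a convention: unless something else is named, barriers are counted from the separated molecules and given in electronic energy, in the gas phase, at ωB97M-V/def2-TZVP//B3LYP-D3(BJ)/def2-SVP. On this footing the calculation finds a 25.9 kcal/mol barrier above the separated molecules, in electronic energy at ωB97M-V/def2-TZVP//B3LYP-D3(BJ)/def2-SVP in the gas phase. The first term to consider is zero-point energy. Zero-point energy is the energy of vibration that a molecule retains even in its lowest quantum state. The saddle point then carries a 27.9 kcal/mol barrier above the separated molecules, in electronic energy with zero-point energy at ωB97M-V/def2-TZVP//B3LYP-D3(BJ)/def2-SVP in the gas phase. For the geometry method alone, at B3LYP-D3(BJ)/def2-SVP in the gas phase, electronic energy with zero-point energy in place of electronic energy raises the barrier, counted from the separated molecules, by 2.0 kcal/mol. Enthalpy comes next, and the saddle point has a 27.1 kcal/mol barrier above the separated molecules, in enthalpy at ωB97M-V/def2-TZVP//B3LYP-D3(BJ)/def2-SVP in the gas phase. How far does the number move on the way to free energy? At B3LYP-D3(BJ)/def2-SVP in the gas phase, free energy (harmonic, 1 atm) in place of electronic energy raises the barrier, counted from the separated molecules, by 15.0 kcal/mol. The corresponding barrier is a 40.9 kcal/mol barrier above the separated molecules, in free energy (harmonic, 1 atm) at ωB97M-V/def2-TZVP//B3LYP-D3(BJ)/def2-SVP in the gas phase. A separate treatment of the low modes brings a 42.0 kcal/mol barrier above the separated molecules, in free energy (low modes after Grimme, 1 atm) at ωB97M-V/def2-TZVP//B3LYP-D3(BJ)/def2-SVP in the gas phase. The last setting is the standard state. Changing it yields a 39.1 kcal/mol barrier above the separated molecules, in free energy (harmonic, 1 M) at ωB97M-V/def2-TZVP//B3LYP-D3(BJ)/def2-SVP in the gas phase. With the low modes treated separately, the saddle point has a 40.1 kcal/mol barrier above the separated molecules, in free energy (low modes after Grimme, 1 M) at ωB97M-V/def2-TZVP//B3LYP-D3(BJ)/def2-SVP in the gas phase.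

The step has a reaction energy of -21.5 kcal/mol between the minima at the two ends of the path, in electronic energy at B3LYP-D3(BJ)/def2-SVP in the gas phase. It also has a reaction energy of -23.2 kcal/mol between the minima at the two ends of the path, in electronic energy at ωB97M-V/def2-TZVP//B3LYP-D3(BJ)/def2-SVP in the gas phase.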